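Start at the reactant end of the path, with the anion: `COc1cccc[c:7]1[C:9](=[O:2])[N-:4][Cl:8]`. A benzene ring carries a methoxy group, and on the neighbouring ring carbon, C7, sits the carbonyl carbon C9. C9 holds O2 by a double bond and N4 by a single bond. N4 bears the negative charge and the chlorine atom Cl8. Every bond that is going to change is still in place here.

The whole step, drawn with the same labels, is `COc1cccc[c:7]1[C:9](=[O:2])[N-:4][Cl:8]>>COc1cccc[c:7]1[N:4]=[C:9]=[O:2].[Cl-:8]`.

The step drawn here, read from left to right, is a Hofmann rearrangement of an N-haloamide anion to an isocyanate and a halide ion.

Now count what has to happen. On the right-hand side C7 is joined to N4, so C7-N4 forms and C7-C9 breaks: the ring moves from carbon to nitrogen. N4-Cl8 breaks as well, and Cl8 goes off as the chloride ion, `[Cl-]`. C9-N4 rises to a double bond in the isocyanate `COc1ccccc1N=C=O`. What I want from the calculation is a height and a sequence.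

Barriers are counted from the minimum at the reactant end of the path; unless something else is named they are given in electronic energy, in a conductor-like polarizable continuum model of water, at B3LYP-D3(BJ)/ma-def2-SVP (with p functions on hydrogen); the geometries were optimised in that medium too. By bond order is meant the Wiberg bond order in the IAO basis.

Take N4, the atom that holds Cl8 at this end of the path and has C7 as its new partner on the right-hand side. In the calculation, at 3% of the stretch of the path in which the bonds change the electronic energy at B3LYP-D3(BJ)/ma-def2-SVP (with p functions on hydrogen) in a conductor-like polarizable continuum model of water is 4.5 kcal/mol above the minimum at the reactant end of the path, with C7-N4 at 2.26 Å (bond order 0.06), C7-C9 at 1.55 Å (0.88), N4-Cl8 at 1.98 Å (0.81).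

Where does the transition state lie? The transition state comes at 31% of the stretch of the path in which the bonds change. How high is that pass? The climb to it comes out as a barrier of 12.1 kcal/mol in electronic energy above the minimum at the reactant end of the path at B3LYP-D3(BJ)/ma-def2-SVP (with p functions on hydrogen) in a conductor-like polarizable continuum model of water. Beside it stands a barrier of 20.3 kcal/mol in electronic energy above the minimum at the reactant end of the path at ωB97M-V/def2-TZVP//B3LYP-D3(BJ)/ma-def2-SVP (with p functions on hydrogen) in a conductor-like polarizable continuum model of water.

How far have the bonds come at that point? The three forming and breaking bonds have made 39% of their change in bond order at the transition state, on average: by that measure (under 40% early, over 60% late) it is early; where it lies on the way, in per cent of the stretch, is another measure. Which stands further along there, N4-Cl8 or C7-N4? At the transition state, N4-Cl8 is further along than C7-N4. And N4-Cl8 against C7-C9? N4-Cl8 is further along than C7-C9 at the transition state.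

Do the bonds change together or one after the other? Along the path C7-N4 lags behind N4-Cl8, and along the path N4-Cl8 changes before C7-C9. Where does N4-Cl8 reach the midpoint of its change? N4-Cl8 is half changed at 25% of the stretch of the path in which the bonds change. The path has a single stage.

Now turn to C7, the ring carbon that holds C9 on the left of the drawing and N4 on the right. On the computed path, at 75% of the stretch of the path in which the bonds change the electronic energy at B3LYP-D3(BJ)/ma-def2-SVP (with p functions on hydrogen) in a conductor-like polarizable continuum model of water is 19.4 kcal/mol below the minimum at the reactant end of the path, with C7-N4 at 1.46 Å (bond order 0.90), C7-C9 at 2.02 Å (0.10), N4-Cl8 at 2.93 Å (0.01). At 75% of that stretch the path is not yet at its end: the energy there lies 27.9 kcal/mol above the minimum at the product end of the path. The step comes out with a reaction energy in electronic energy between the minima at the two ends of the path at B3LYP-D3(BJ)/ma-def2-SVP (with p functions on hydrogen) in a conductor-like polarizable continuum model of water that comes to -47.3 kcal/mol. B3LYP-D3(BJ)/ma-def2-SVP puts this step's reaction energy too low: on the same geometries ωB97M-V/def2-TZVP gives -39.2 kcal/mol.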